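Let us begin with what the board already tells us. On the left we draw `COC(=O)[N:2]=[N+:9]=[N-:4]`, where three nitrogens stand in a chain. N2 carries the methoxycarbonyl group, N9 stands in the middle with a formal plus charge, and N4 at the other end carries a formal minus charge and no substituent. Beside it we draw `CC(=O)N(C)[CH:7]=[CH2:1]`. Its double bond joins C7 and C1. C7 carries one hydrogen and the amide nitrogen, which in turn holds a methyl group and an acetyl group, and C1 is a bare methylene end.

Each product is a ring of five atoms, three nitrogens and two carbons. The two ends of the nitrogen chain must each find one end of the double bond, and we have two ways to pair them. Here is one pairing: `COC(=O)[N:2]=[N+:9]=[N-:4].CC(=O)N(C)[CH:7]=[CH2:1]>>COC(=O)[N:2]1[N:9]=[N:4][C@H:7](N(C)C(C)=O)[CH2:1]1`. N2-C1 forms, N4-C7 forms, and the result is `COC(=O)N1C[C@@H](N(C)C(C)=O)N=N1`. We call this the substituted carbon at terminal nitrogen path. Here is the other pairing: `COC(=O)[N:2]=[N+:9]=[N-:4].CC(=O)N(C)[CH:7]=[CH2:1]>>COC(=O)[N:2]1[N:9]=[N:4][CH2:1][C@@H:7]1N(C)C(C)=O`. N2-C7 forms, N4-C1 forms, and the result is `COC(=O)[N:2]1[N:9]=[N:4][CH2:1][C@@H:7]1N(C)C(C)=O`. That is the substituted carbon at substituted nitrogen path. In both drawings C1-C7 drops to a single bond and N2-N9 drops to a single bond.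

The fork is on the board now, and the questions come with it. What are the lengths of the new bonds at each transition state? How high is each barrier? Which path has the lower one, and by how much?

We walk along the substituted carbon at terminal nitrogen path to its saddle point, where the reacting atoms form a ring of five atoms. The optimised structure has N2-C1 at 2.07 Å and N4-C7 at 2.22 Å at the transition state of the substituted carbon at terminal nitrogen path. The bond orders are of Wiberg's kind, in the IAO basis, at B3LYP-D3(BJ)/def2-SVP. With that measure in hand, N2-C1 has covered 38% of the way to its product bond order at the transition state of the substituted carbon at terminal nitrogen path, and N4-C7 has covered 34% of the way to its product bond order.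

Now we take the same walk along the substituted carbon at substituted nitrogen path, and here too the reacting atoms form a ring of five atoms. The saddle point shows N2-C7 at 2.28 Å and N4-C1 at 2.04 Å at the transition state of the substituted carbon at substituted nitrogen path. As for progress, N2-C7 has covered 26% of the way to its product bond order, and N4-C1 has covered 42% of the way to its product bond order.

Both saddle points are on the board, and we turn to the heights. Unless something else is named, barriers are counted from the separated molecules and given in electronic energy, in the gas phase, at ωB97M-V/def2-TZVP//B3LYP-D3(BJ)/def2-SVP. Setting the two paths side by side, going from the substituted carbon at terminal nitrogen path to the substituted carbon at substituted nitrogen path lowers the barrier in electronic energy above the separated molecules at ωB97M-V/def2-TZVP//B3LYP-D3(BJ)/def2-SVP in the gas phase by 4.0 kcal/mol, from 25.1 kcal/mol to 21.1 kcal/mol. What can we write beside that gap? The substituted carbon at substituted nitrogen path is favoured over the substituted carbon at terminal nitrogen path, of the paths computed.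

Next we look at what sets the two transition states apart, one question at a time. Which new bond is the shorter on each path? N4-C7 at the transition state of the substituted carbon at terminal nitrogen path, 2.22 Å, is longer than N2-C1, 2.07 Å. N4-C1 at the transition state of the substituted carbon at substituted nitrogen path, 2.04 Å, is shorter than N2-C7, 2.28 Å. Do the two new bonds of a path come along evenly? N2-C1 and N4-C7 are about equally far along at the transition state of the substituted carbon at terminal nitrogen path, and at the transition state of the substituted carbon at substituted nitrogen path, N2-C7 is less advanced than N4-C1. Where do the saddle points stand along their paths? The transition state is early in both paths.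

What do the two products come to, set against the molecules we started from? The reaction energy in electronic energy between the separate, relaxed molecules of the two sides at ωB97M-V/def2-TZVP//B3LYP-D3(BJ)/def2-SVP in the gas phase on the substituted carbon at terminal nitrogen path, -27.3 kcal/mol, is higher than that on the substituted carbon at substituted nitrogen path, -29.4 kcal/mol. And the barriers at the level that gave the geometries? The barrier in electronic energy above the separated molecules at B3LYP-D3(BJ)/def2-SVP in the gas phase on the substituted carbon at terminal nitrogen path, 18.0 kcal/mol, is higher than that on the substituted carbon at substituted nitrogen path, 13.9 kcal/mol.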